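Student: How high is the barrier when the carbinol unit of `C=CC(O)NC(C)O` hands two hydrogens to its own vinyl group, and how would somebody guess it from the drawing alone?

Let us begin with what the forecaster could see, and what not. It had the two structures, the list of bonds that change, the level and the medium. It had no number of the calculation. The labelled reaction is `C[CH:3](NC(O)[CH:1]=[CH2:6])[OH:8]>>C[C:3](NC(O)[CH2:1][CH3:6])=[O:8]`. In the reactant, C3 carries a methyl group, the nitrogen, the hydrogen H3 and the hydroxyl oxygen O8, which holds H8. C1 and C6 are the two carbons of the vinyl group, and C6 is the terminal one. Set the reactant beside the product `[CH3:6][CH2:1]C(O)N[C:3](C)=[O:8]` and the changes can be read off. C1-H3 forms and C6-H8 forms. C3-H3 breaks and O8-H8 breaks. C3-O8 rises to a double bond, and C1-C6 drops to a single bond. The six atoms C3, H3, C1, C6, H8 and O8 make up a ring at the transition state.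

Now the reasoning from the drawing. The forecaster reasoned that a cyclic transfer of two hydrogens from an alcohol to a plain alkene should be difficult. It argued that the hydrogen on C3 is strongly held, and it held that C6 has no heteroatom beside it to steady the charge that builds up there. The forecaster thought that the nitrogen on C3 would help somewhat, since the new carbonyl group would belong to an amide. From these points it expected a high barrier that a hot system could still reach. The forecaster judged that the reaction should release energy, since a carbonyl group and two new bonds from carbon to hydrogen would replace weaker bonding. It reasoned that this would pull the transition state toward the reactant side, while the breaking of two bonds in one motion would hold it near the middle. Its guess was a central transition state. For the lengths, it expected C3-H3 to be stretched but still holding, and it expected C6-H8 to be still long.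

Next comes what the calculation gives, geometry ahead of energy. The saddle point shows C1-H3 at 1.47 Å and C6-H8 at 1.34 Å and C3-H3 at 1.26 Å and O8-H8 at 1.29 Å at the transition state. A word on terms: by bond order is meant the Wiberg bond order in the IAO basis, by charge the IAO charge, at B3LYP-D3(BJ)/def2-SVP on the data set's geometries. On how far the two bonds of H8 have come: C6-H8 has made 50% of its change in bond order at the transition state, and O8-H8 has made 53% of its change in bond order. For the two bonds of H3: C1-H3 has made 38% of its change in bond order, and C3-H3 has made 39% of its change in bond order. Over all four, on average the four forming and breaking bonds stand at 45% of their change in bond order. The calculation also gives a synchronicity of 0.90 at the transition state.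

For the energies a convention is needed: the level is B3LYP-D3/TZVP in the gas phase and the energies are given in electronic energy, unless something else is named; a barrier is counted from the reactant as the data set optimised it on its own. The energies are the RGD1 data set's own, at B3LYP-D3/TZVP; the set assigned the saddle point to this reaction with a trained classifier and reports no path followed from it at a DFT level; bond orders and charges are ours, at B3LYP-D3(BJ)/def2-SVP on the data set's geometries. The calculation gives a barrier of 53.8 kcal/mol in electronic energy at B3LYP-D3/TZVP in the gas phase (above the reactant as the data set optimised it on its own). Between the two sides it gives a reaction energy of -35.3 kcal/mol in electronic energy at B3LYP-D3/TZVP in the gas phase (between the molecules of the two sides, each as the data set optimised it on its own). For the back reaction it gives a reverse barrier of 89.1 kcal/mol in electronic energy at B3LYP-D3/TZVP in the gas phase (above the product as the data set optimised it on its own).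

That leaves the guesses, one at a time. On the height of the barrier, the blind forecast of 44.0 kcal/mol for the barrier in electronic energy at B3LYP-D3/TZVP in the gas phase (above the reactant as the data set optimised it on its own) came out 9.8 kcal/mol too low. On the bond from the terminal carbon to H8, the blind forecast of 1.42 Å for C6-H8 at the transition state came out 0.08 Å too long, which counts as a hit. On the bond from which H3 leaves, the forecast of 1.38 Å for C3-H3 came out 0.12 Å too long, which counts as a hit. On the place of the saddle point between the two sides, the blind forecast that the transition state would be central holds: this is a central transition state.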